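Question: in `C[O:4][C@@H:7](O)[C@H:8](C)[OH:2]>>C[O:4][C@H:8](C)[CH:7](O)[OH:2]`, C7-O2 and C8-O4 form while C7-O4 and C8-O2 break; how high is the barrier of this step? The bonds that change in this step: two carbon-oxygen bonds form and two carbon-oxygen bonds break; the members of its class, steps that start from one molecule, drawn from two public data sets and recomputed here, share this pattern. In the steps of one class the same bonds change and the same ones share an atom; the members have at most 9 non-hydrogen atoms.

The reactant is a hemiacetal built on a three-carbon chain, with seven non-hydrogen atoms in all. C7, the end of the chain, bears the methoxy oxygen O4, a hydroxyl group and one hydrogen, and it is bonded to C8. C8 bears the hydroxyl oxygen O2, a methyl group and one hydrogen. O4 carries a methyl group and O2 carries a hydrogen, and no atom in the drawing has a formal charge. C7 and C8 are both drawn as stereocentres. At the saddle point the reacting atoms C7, O2, C8 and O4 form a ring of four atoms, with carbons and oxygens in alternation. The product is an isomer of the reactant, and its new bonds place the methoxy group on C8 and a further hydroxyl group on C7: C7 is now a geminal diol carbon with one hydrogen and no stereocentre mark, and C8 is an ether carbon that bears the methoxy group, its methyl group and one hydrogen.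

B3LYP-D3(BJ)/def2-SVP for energies, geometries and harmonic frequencies alike, an ideal gas at 298.15 K and 1 atm; in this class one molecule passes through the saddle point, and barriers count from the minimum at the reactant end of the path. To the electronic barrier are added the changes in zero-point energy and thermal enthalpy and the entropy term, which is minus the temperature times the change in entropy. For this step the calculation gives 81.7 kcal/mol in electronic energy and 77.9 kcal/mol in free energy: its correction is -3.8 kcal/mol. The entropy term alone comes to -0.3 kcal/mol: a single molecule keeps its translation and nearly all its rotation on the way to the saddle point. 127 steps counted for the class: a median correction of -3.5 kcal/mol, four in five between -4.9 kcal/mol and -2.6 kcal/mol; this step's correction lies inside that range. For a further step of the class: its electronic barrier less 3.5 kcal/mol, margin 1.4 kcal/mol: enough in at least four of five counted steps. Checked on this step itself: 78.2 kcal/mol from the rule, 77.9 kcal/mol from the calculation, a distance of 0.3 kcal/mol, inside the margin.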